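`CC(=O)c1ccc([C:7]2=[CH:5][O:8][C:2]2(C)C)cc1>>CC(=O)c1ccc([C:7]([CH:5]=[O:8])=[C:2](C)C)cc1`

`C[C:2]1(C)[O:8][CH:5]=[C:7]1C(=O)C(F)(F)F>>C[C:2](C)=[C:7](C(=O)C(F)(F)F)[CH:5]=[O:8]`

Taken from left to right as drawn, the one reaction is a four-electron ring opening of a 2H-oxete and so is the other.

Both reactions share one core. Each left-hand side is a four-membered ring of one oxygen and three carbons. Going round the ring, the atoms are C7, C5, O8 and C2, and C2 closes back onto C7. C5 carries one hydrogen, C2 carries two methyl groups, and the ring double bond is C5-C7.

Each right-hand side is an open-chain molecule with an aldehyde group on C7 and an alkene that ends in the two methyl groups at C2. The same bond changes are drawn for the 4-acetylphenyl member and the trifluoroacetyl member. O8-C2 breaks, and the ring is gone. O8-C5 rises to a double bond, which is the aldehyde carbonyl. C7-C2 rises to a double bond. C5-C7 drops to a single bond.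

The one group that differs stands on C7, on both sides of each reaction, so it sits directly on an atom whose bonds change. In the 4-acetylphenyl member, C7 is bonded to a carbon of a benzene ring, and the acetyl group stands opposite that carbon across the ring. In the trifluoroacetyl member, C7 is bonded straight to a carbonyl carbon, and that carbonyl carbon bears a trifluoromethyl group.

One definition serves both members: right-hand side less left-hand side, taken between the reactant and the product, each at its lowest located minimum; lower means further towards the negative; at 1.0 kcal/mol or less apart, two reaction energies are too close to call; reactants and products keep the structures optimised at B3LYP-D3(BJ)/def2-SVP, at whichever level their energy is computed; neither the kind of energy nor the medium changes: each number is an electronic reaction energy in the gas phase.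

At B3LYP/def2-SVP the 4-acetylphenyl member shows a reaction energy of -17.0 kcal/mol, the trifluoroacetyl member one of -12.3 kcal/mol; the difference comes to 4.7 kcal/mol, and the lower value belongs to the 4-acetylphenyl member.

Taken at B3LYP-D3(BJ)/def2-SVP, the reaction energy is -18.1 kcal/mol in the 4-acetylphenyl member's case and -13.3 kcal/mol in the trifluoroacetyl member's; the difference comes to 4.8 kcal/mol, and the lower value belongs to the 4-acetylphenyl member.

Run the trifluoroacetyl member's reaction forwards and the 4-acetylphenyl member's backwards, on paper: the energy of that exchange is the trifluoroacetyl member's reaction energy less the 4-acetylphenyl member's.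

Between B3LYP/def2-SVP and B3LYP-D3(BJ)/def2-SVP the shifts in reaction energy are -1.1 kcal/mol for the 4-acetylphenyl member, -1.0 kcal/mol for the trifluoroacetyl member; with its sign, the difference is +4.7 kcal/mol before and +4.8 kcal/mol after the change, 0.1 kcal/mol apart.

For this class the count runs over 368 pairs, which draw on 264 reactions: 0.3 kcal/mol is the median size of a difference's change, 0.6 kcal/mol that of a reaction energy's shift; in eight pairs out of ten the change is 0.6 kcal/mol or less; 310 pairs can be ranked at B3LYP/def2-SVP, and at B3LYP-D3(BJ)/def2-SVP the ranking is unchanged in 297, reversed in none and lost, as too close, in 13; this pair is part of that count.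

If a further pair from the class is to be judged, carry the difference at B3LYP/def2-SVP over unchanged; eight times out of ten the difference at B3LYP-D3(BJ)/def2-SVP lies within 0.6 kcal/mol of that; the lower member stays the lower in 297 of 310 pairs that can be ranked; for a single reaction energy the median shift is 0.6 kcal/mol, two times the difference's 0.3 kcal/mol or more; agreement between the two settings is counted; the accuracy of either level is a separate matter.

Carried over unchanged, this pair's difference would be off by 0.1 kcal/mol, within the 0.6 kcal/mol allowed; the 4-acetylphenyl member stays the lower member, at B3LYP/def2-SVP and at B3LYP-D3(BJ)/def2-SVP.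

How often such an estimate holds was counted on some computed cases of the class; for further cases it may hold less often.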